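Begin with the groups around the moving bond. In compound P, `[c:1]1([C:7]([NH:4][c:6]2sc(-c3ccccc3)c[c:5]2C(N)=O)=[O:3])cc2c([nH]1)cccc2`, the amide nitrogen N4 carries H4 and the thiophene carbon C6, and the carbonyl carbon C7 carries C1 of an indole. In compound Q, `[O-][n+]1cc([c:10]([c:13](Cl)c1)[NH:12][C:14]([c:11]1c2cc(COC)nn2c(cc1)OC)=[O:8])Cl`, the amide nitrogen N12 carries H12 and C10 of a pyridine oxide ring, and the carbonyl carbon C14 carries C11 of a fused ring pair. What do they share? Each shows a turn about the carbon-nitrogen bond of an N-aryl amide. In both, a hydrogen also sits on the nitrogen and a ring system on the carbonyl carbon. A neural network potential named OrbMol v2 provided both geometries and energies. What differs there? In compound P, C6 has the ring sulfur on one side and C5, with its carboxamide, on the other, while in compound Q, C10 sits between two ring carbons that each bear chlorine. These molecules differ in more than the groups beside the axis. Further out, compound P has a phenyl group on its thiophene, and compound Q has a methoxy and a methoxymethyl group on its fused rings.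

Now follow compound P. The side of O3 of compound P is held by C6 in the starting form and by H4 in the final form. What does the bond itself do? C7-N4 of compound P goes from 1.36 Å in the starting form to 1.44 Å at the top of the barrier and to 1.38 Å in the final form. The torsion O3-C7-N4-H4 of compound P moves from about 180° through 69° at the top of the barrier to about 15°. And the nitrogen? The sum of the three bond angles at N4 of compound P goes from 360° in the starting form to about 345° at the top of the barrier and to 359° in the final form. At the top of the barrier C6 and H4 of compound P straddle the carbonyl plane and lean toward O3. Numbers mean gas-phase electronic energy, measured from the first minimum. How steep is the way up? The path takes a climb of 17.6 kcal/mol to the saddle point for compound P. Each barrier comes from one starting conformer only. Counted from the start, the final form of compound P is 10.2 kcal/mol higher, and you then face a barrier of 7.4 kcal/mol for the way back of compound P. The potential mimics ωB97M-V/def2-TZVPD.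

Turn to compound Q. C10 and H12 of compound Q trade places: C10 is on the side of O8 in the starting form, H12 in the final form. And its amide bond? C14-N12 of compound Q goes from 1.38 Å in the starting form to 1.45 Å at the top of the barrier and to 1.39 Å in the final form. The torsion O8-C14-N12-C10 of compound Q moves from about 5° through -77° at the top of the barrier to about -165°. Does anything else move? A turn about C11-C14 of compound Q comes with the motion, and a turn about N12-C10 of compound Q comes with the motion. The twist about N12-C10 (zero when flat) of compound Q goes from about 65° in the starting form to about 30° at the top of the barrier and to about 50° in the final form. What does all this cost you? The path needs a 12.0 kcal/mol barrier for compound Q. A single transition state was found for each molecule, and more may exist. The step of compound Q ends 2.0 kcal/mol above its start; that leaves 10.0 kcal/mol for the reverse step of compound Q. Compound Q passes over a barrier 5.6 kcal/mol lower than that of compound P.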